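On the left of `C[O-:1].C[CH2:9][N+:4](C)(C)C>>C[O:1][CH2:9]C.C[N:4](C)C`, O1 carries one methyl group and a formal negative charge. N4 carries three methyl groups, a formal positive charge and the methylene carbon C9, and C9 in turn bears a methyl group and two hydrogens. O1-C9 forms and C9-N4 breaks. Both products are neutral. The step drawn here, read from left to right, is a bimolecular nucleophilic substitution at an onium salt by an anion.

Which way should the step run overall? The forecaster reasoned that an anion and a cation ending as two neutral molecules should release energy. The forecaster argued that a strong carbon-oxygen bond would replace a weaker carbon-nitrogen bond at a charged centre, and that the reaction should end clearly downhill.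

How hard should the passage to products be? The forecaster expected O1 to attack C9 from the side opposite N4. The forecaster pictured a small, strongly basic anion that should be very reactive. The forecaster judged that the nitrogen should leave easily because it would become a neutral amine. The methyl group on C9 and the three on N4 should hinder the approach a little. The forecaster concluded that the barrier above the separated ions should come from the balance of these effects.

How high is the barrier? The setting, unless another is named: electronic energy, ωB97M-V/def2-TZVP//B3LYP-D3(BJ)/ma-def2-SVP (with p functions on hydrogen), a conductor-like polarizable continuum model of acetonitrile, with a barrier measured from the separated molecules; the geometries were optimised in that medium too. The calculation gives a barrier that comes to 14.6 kcal/mol above the separated molecules, in electronic energy at ωB97M-V/def2-TZVP//B3LYP-D3(BJ)/ma-def2-SVP (with p functions on hydrogen) in a conductor-like polarizable continuum model of acetonitrile. The blind forecast of 18.0 kcal/mol for the barrier in electronic energy above the separated molecules at ωB97M-V/def2-TZVP//B3LYP-D3(BJ)/ma-def2-SVP (with p functions on hydrogen) in a conductor-like polarizable continuum model of acetonitrile came out 3.4 kcal/mol too high.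

What does this barrier become in other kinds of energy? With zero-point energy included, the saddle point stands at a barrier that comes to 13.6 kcal/mol above the separated molecules, in electronic energy with zero-point energy at ωB97M-V/def2-TZVP//B3LYP-D3(BJ)/ma-def2-SVP (with p functions on hydrogen) in a conductor-like polarizable continuum model of acetonitrile. For enthalpy the computed value is a barrier that comes to 13.9 kcal/mol above the separated molecules, in enthalpy at ωB97M-V/def2-TZVP//B3LYP-D3(BJ)/ma-def2-SVP (with p functions on hydrogen) in a conductor-like polarizable continuum model of acetonitrile. Free energy yields a barrier that comes to 22.6 kcal/mol above the separated molecules, in free energy (harmonic, 1 atm) at ωB97M-V/def2-TZVP//B3LYP-D3(BJ)/ma-def2-SVP (with p functions on hydrogen) in a conductor-like polarizable continuum model of acetonitrile.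

The treatment of low modes after Grimme gives each vibration an entropy between that of a harmonic oscillator and that of a free rotor, closer to the rotor the softer the vibration, while zero-point energy and enthalpy stay harmonic. That treatment yields a barrier that comes to 23.3 kcal/mol above the separated molecules, in free energy (low modes after Grimme, 1 atm) at ωB97M-V/def2-TZVP//B3LYP-D3(BJ)/ma-def2-SVP (with p functions on hydrogen) in a conductor-like polarizable continuum model of acetonitrile. The standard state comes last, and one barrier for it is a barrier that comes to 20.7 kcal/mol above the separated molecules, in free energy (harmonic, 1 M) at ωB97M-V/def2-TZVP//B3LYP-D3(BJ)/ma-def2-SVP (with p functions on hydrogen) in a conductor-like polarizable continuum model of acetonitrile. Its counterpart is a barrier that comes to 21.4 kcal/mol above the separated molecules, in free energy (low modes after Grimme, 1 M) at ωB97M-V/def2-TZVP//B3LYP-D3(BJ)/ma-def2-SVP (with p functions on hydrogen) in a conductor-like polarizable continuum model of acetonitrile.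

Does the choice of functional and basis set move the number? One set of structures, the saddle point and the minima on both sides as optimised at B3LYP-D3(BJ)/ma-def2-SVP (with p functions on hydrogen), gives a barrier in electronic energy above the separated molecules in a conductor-like polarizable continuum model of acetonitrile of 15.6 kcal/mol at B3LYP-D3(BJ)/ma-def2-SVP (with p functions on hydrogen), 13.5 kcal/mol at PBE0-D3(BJ)/def2-TZVP, 16.6 kcal/mol at ωB97X-D/def2-TZVP and 14.6 kcal/mol at ωB97M-V/def2-TZVP.

Where does the step lead? The path ends with a reaction energy that comes to -22.2 kcal/mol between the minima at the two ends of the path, in electronic energy at ωB97M-V/def2-TZVP//B3LYP-D3(BJ)/ma-def2-SVP (with p functions on hydrogen) in a conductor-like polarizable continuum model of acetonitrile. The same path has a reaction energy that comes to -19.7 kcal/mol between the minima at the two ends of the path, in electronic energy at B3LYP-D3(BJ)/ma-def2-SVP (with p functions on hydrogen) in a conductor-like polarizable continuum model of acetonitrile. The two sides also show a reaction energy that comes to -30.2 kcal/mol between the separate, relaxed molecules of the two sides, in electronic energy at ωB97M-V/def2-TZVP//B3LYP-D3(BJ)/ma-def2-SVP (with p functions on hydrogen) in a conductor-like polarizable continuum model of acetonitrile. For the overall step, the blind forecast of -40.0 kcal/mol for the reaction energy in electronic energy between the separate, relaxed molecules of the two sides at ωB97M-V/def2-TZVP//B3LYP-D3(BJ)/ma-def2-SVP (with p functions on hydrogen) in a conductor-like polarizable continuum model of acetonitrile came out 9.8 kcal/mol too low.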